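`C[C:8]1=[CH:5][CH2:4][S:9](=O)(=O)[CH2:7][CH:2]=[C:6]1C#N>>C/[C:8]([CH:5]=[CH2:4])=[C:6](\C#N)[CH:2]=[CH2:7].O=[S:9]=O`

`C[C:8]1=[CH:5][CH2:4][S:9](=O)(=O)[CH2:7][CH:2]=[C:6]1C(=O)C(F)(F)F>>C/[C:8]([CH:5]=[CH2:4])=[C:6](\C(=O)C(F)(F)F)[CH:2]=[CH2:7].O=[S:9]=O`

Each of the two reactions drawn here, read from left to right, is a cheletropic loss of sulfur dioxide from a 2,7-dihydrothiepine 1,1-dioxide to a hexa-1,3,5-triene whose middle double bond is cis along the chain.

One thing differs between the two reactants, the group on C6: the cyano member has a cyano group there, and the trifluoroacetyl member has a trifluoroacetyl group, attached through its carbonyl carbon. Each reactant is a seven-membered ring of one sulfur atom and six carbons, with two oxygens doubly bonded to the sulfur. Walking round the ring: S9, C4, C5, C8, C6, C2, C7, then back to S9. C4 and C7 are the methylene carbons flanking the sulfur, C8 carries a methyl group, and C5 and C2 carry one hydrogen each. In the drawings, C5-C8 and C6-C2 are the ring's double bonds, linked by the single bond C8-C6.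

In both members, C4-S9 and C7-S9 break, and the sulfur leaves with its two oxygens as sulfur dioxide. C4-C5, C2-C7 and C8-C6 each rise to a double bond, while C5-C8 and C6-C2 each drop to a single bond. Note for later: C6 keeps all three of its neighbours, and the changed group stays attached to it. C6 is not bonded to sulfur; it stands two bonds from C7, one of the carbons that loses its bond to S9. The organic product is an open chain running C4, C5, C8, C6, C2, C7, with terminal double bonds at both ends. Its central double bond carries the methyl group on C8 and the changed group on C6.

For either member a barrier is the height above the reactant at its lowest located minimum; no structure is optimised anew for the other kind of energy: geometries and harmonic frequencies are those of B3LYP-D3(BJ)/def2-SVP; the barriers are given at B3LYP-D3(BJ)/def2-SVP, in the gas phase, all of them; a gap is called only where it is larger than 1.0 kcal/mol; a free energy here means 298.15 K and an ideal gas at 1 atm for every molecule.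

The barriers in electronic energy are 21.3 kcal/mol for the cyano member and 22.5 kcal/mol for the trifluoroacetyl member, a gap of 1.2 kcal/mol with the cyano member as the lower.

In free energy, the cyano member has a barrier of 16.4 kcal/mol and the trifluoroacetyl member one of 18.1 kcal/mol; the gap is 1.7 kcal/mol, and the lower barrier is the cyano member's.

Going from electronic energy to free energy, the barrier of the cyano member moves by -4.9 kcal/mol, that of the trifluoroacetyl member by -4.4 kcal/mol; with its sign, as the trifluoroacetyl member's barrier less the cyano member's, the gap reads +1.2 kcal/mol and then +1.7 kcal/mol: a move of 0.5 kcal/mol.

Over 128 counted pairs, made of 92 reactions of this class, the median size of a barrier's move is 4.3 kcal/mol, that of a gap's move 0.4 kcal/mol; 0.8 kcal/mol or less is the move of eight gaps in ten; 67 of the pairs have a gap that is called in electronic energy: in free energy the order is kept in 53 of these, turned round in none and too close to call in 14; this pair is among those counted.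

If a further pair of this class is in question, take the gap in electronic energy as the estimate of the gap in free energy, usually to within 0.8 kcal/mol; a barrier by itself moves by 4.3 kcal/mol in the median, at least twice as far as a gap (0.4 kcal/mol); the 0.8 kcal/mol comes from the spread of the gaps' moves and says nothing of the error of the harmonic treatment.

With 0.5 kcal/mol, the move of this pair's gap lies within the allowance of 0.8 kcal/mol; the pair's order holds: the cyano member has the lower barrier in electronic energy and in free energy.

How often such an estimate holds was counted on some computed cases of the class; for further cases it may hold less often.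

The electronic barriers are better taken from ωB97M-V/def2-TZVP, which on the same geometries gives 37.7 kcal/mol for the cyano member and 39.5 kcal/mol for the trifluoroacetyl member.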